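`c1csc([C:2]#[N+:3][O-:8])c1.CCC[CH:4]=[CH2:7]`

Two bonds have to be made, C2-C4 and O8-C7, and the drawing is the place to check them: `c1csc([C:2]#[N+:3][O-:8])c1.CCC[CH:4]=[CH2:7]>>CCC[C@@H:4]1[C:2](c2cccs2)=[N:3][O:8][CH2:7]1`. On the left, C2 carries the sulfur ring, a ring of five atoms, and has a triple bond to N3. O8 is bonded to N3 alone. In the other molecule, C4 carries a propyl chain and has a double bond to C7, a methylene end. On the right, C2 is bonded to C4, O8 to C7, and these four atoms with N3 close a ring of five. C2-N3 is drawn double there, and C4-C7 drops to a single bond. O8-N3 is drawn single on both sides. N3 keeps two bonding partners, C2 and O8, on both sides. The sulfur ring stays on C2 and the propyl chain stays on C4 throughout the drawing. O8 has one bonded neighbour on the left and two on the right.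

As drawn, from left to right, this step is a 1,3-dipolar cycloaddition of a nitrile oxide to an alkene.

Distances and bond orders come next, and a sceptic asks what the orders are: the charges are IAO charges and the bond orders are of Wiberg's kind, in the IAO basis. Energies need a stated reference as well, and here unless something else is named, barriers are counted from the complex of the two partners and given in electronic energy, in the gas phase, at B3LYP-D3(BJ)/def2-SVP.

Start with the atoms that must meet: how far apart do C2 and C4 stand, and O8 and C7? At 1% of the stretch of the path in which the bonds change, the electronic energy at B3LYP-D3(BJ)/def2-SVP in the gas phase is 9.3 kcal/mol above the complex of the two partners, with C2-C4 at 2.57 Å (bond order 0.05), O8-C7 at 2.59 Å (0.05).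

Where does the transition state lie? 34% of the stretch of the path in which the bonds change lies before the transition state. Does that position on the stretch say how far the bonds have come? Judged by how far the bond changes have come at the transition state, 28% on average (under 40% early, over 60% late), the transition state is early; the per cent of the stretch says where it lies on the way, which is another measure. Along the path the bonds change in one stage.

How high does it stand? The calculation gives a barrier of 15.5 kcal/mol above the complex of the two partners, in electronic energy at B3LYP-D3(BJ)/def2-SVP in the gas phase. Beside it stands a barrier of 17.9 kcal/mol above the complex of the two partners, in electronic energy at ωB97M-V/def2-TZVP//B3LYP-D3(BJ)/def2-SVP in the gas phase.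

What separates C2 from C4, and O8 from C7, on the other side of the saddle point? At 49% of the stretch of the path in which the bonds change, the electronic energy at B3LYP-D3(BJ)/def2-SVP in the gas phase is 12.9 kcal/mol above the complex of the two partners, with C2-C4 at 2.03 Å (bond order 0.51), O8-C7 at 2.16 Å (0.40). At 49% of that stretch the path is not yet at its end: the energy there lies 49.9 kcal/mol above the minimum at the product end of the path. The path as a whole has a reaction energy that comes to -37.0 kcal/mol between the minima at the two ends of the path, in electronic energy at B3LYP-D3(BJ)/def2-SVP in the gas phase. This step's reaction energy is better taken from ωB97M-V/def2-TZVP, which on the same geometries gives -45.8 kcal/mol.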